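Let us begin with the bonds, and you can follow them on the labelled reaction `[CH:5]#[N+:2][O-:9].CC(C)/[CH:7]=[CH:4]/[N+](=O)[O-]>>CC(C)[C@@H:7]1[CH:5]=[N:2][O:9][C@H:4]1[N+](=O)[O-]`. Two new bonds appear in the product: C5-C7 forms, and O9-C4 forms. What has to give way for that? In the drawings, C5-N2 drops to a double bond, and C7-C4 drops to a single bond. The partners are `[CH:5]#[N+:2][O-:9]`, whose atoms C5, N2 and O9 stand in a row, and `CC(C)/[CH:7]=[CH:4]/[N+](=O)[O-]`, where C7 carries the isopropyl group and C4 carries the nitro group. Join the ends of the row to C7 and C4 and you have `CC(C)[C@@H:7]1[CH:5]=[N:2][O:9][C@H:4]1[N+](=O)[O-]`. At the saddle point the reacting atoms form a ring of five atoms: C5, N2, O9, C4 and C7.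

Where do the geometries come from? The saddle point and the minima on both sides were optimised at B3LYP-D3(BJ)/def2-SVP in the gas phase; the other levels are single points on those structures. Two questions are open for you. How high is the barrier at each level? How does the reaction energy come out at each level?

You need a convention to read any energy: barriers are counted from the separated molecules; unless something else is named they are given in electronic energy, in the gas phase, at B3LYP-D3(BJ)/def2-SVP.

Take the barriers. The computed result is that with the saddle point and the minima on both sides kept as optimised at B3LYP-D3(BJ)/def2-SVP, the barrier in electronic energy above the separated molecules in the gas phase comes to 9.5 kcal/mol at B3LYP-D3(BJ)/def2-SVP, 12.2 kcal/mol at B3LYP-D3(BJ)/def2-TZVP and 13.1 kcal/mol at ωB97X-D/def2-SVP.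

Now the reaction energies, in the same order of levels. The geometry's own level yields a -42.2 kcal/mol reaction energy in electronic energy between the separate, relaxed molecules of the two sides at B3LYP-D3(BJ)/def2-SVP in the gas phase. Next stands a -37.9 kcal/mol reaction energy in electronic energy between the separate, relaxed molecules of the two sides at B3LYP-D3(BJ)/def2-TZVP//B3LYP-D3(BJ)/def2-SVP in the gas phase. The third value is a -48.8 kcal/mol reaction energy in electronic energy between the separate, relaxed molecules of the two sides at ωB97X-D/def2-SVP//B3LYP-D3(BJ)/def2-SVP in the gas phase.

What remains are the shifts of the barrier against the geometry's own level. In electronic energy in the gas phase, the change from B3LYP-D3(BJ)/def2-SVP to B3LYP-D3(BJ)/def2-TZVP//B3LYP-D3(BJ)/def2-SVP raises the barrier, counted from the separated molecules, by 2.7 kcal/mol. In electronic energy in the gas phase, the change from B3LYP-D3(BJ)/def2-SVP to ωB97X-D/def2-SVP//B3LYP-D3(BJ)/def2-SVP raises the barrier, counted from the separated molecules, by 3.6 kcal/mol. Outside that comparison, for steps of this kind the more reliable ωB97M-V/def2-TZVP puts the reaction energy about 12 kcal/mol lower than B3LYP-D3(BJ)/def2-TZVP does, which would make it about -50 kcal/mol for this step.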